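Notes to self: nitrile oxide plus terminal alkyne. Start with what is drawn. The dipole is `Clc1ccccc1[C:8]#[N+:1][O-:7]`. C8 carries a phenyl ring with a chlorine ortho to the point of attachment, N1 stands next to it, and O7 sits at the far end with the formal negative charge. The alkyne is `FC(F)(F)[C:5]#[CH:9]`. C5 carries the trifluoromethyl group and C9 carries a hydrogen. Each end of the dipole has to find one alkyne carbon, and there are two ways to lay the alkyne down.

Substituted carbon at carbon path: `Clc1ccccc1[C:8]#[N+:1][O-:7].FC(F)(F)[C:5]#[CH:9]>>FC(F)(F)[c:5]1[c:8](-c2ccccc2Cl)[n:1][o:7][cH:9]1`. Here C8-C5 forms and O7-C9 forms, ending in `FC(F)(F)c1conc1-c1ccccc1Cl`, with the aryl ring and the trifluoromethyl group on neighbouring ring carbons. Substituted carbon at oxygen path: `Clc1ccccc1[C:8]#[N+:1][O-:7].FC(F)(F)[C:5]#[CH:9]>>FC(F)(F)[c:5]1[o:7][n:1][c:8](-c2ccccc2Cl)[cH:9]1`. Here C8-C9 forms and O7-C5 forms, ending in `FC(F)(F)[c:5]1[cH:9][c:8](-c2ccccc2Cl)[n:1][o:7]1`, with the trifluoromethyl group on the ring carbon bonded to O7 and with C9 between C5 and C8. Either way the product holds one five-membered ring made of C8, N1, O7 and the two alkyne carbons. C8-N1 and C5-C9, drawn triple in the starting molecules, end up as ring bonds. What differs is which alkyne carbon goes to which end of the dipole.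

The forecaster reasoned that the aryl ring on C8 would have to twist out of plane in the forming ring. It thought that bonding C8 to C5 would bring that ring and the trifluoromethyl group into an unfavourable contact. The forecaster argued that the reverse arrangement would avoid this contact because the oxygen end would carry no group. The forecaster reasoned that electronic effects would point the same way. In the forecaster's view C8 would be the electrophilic end of the dipole and would seek the terminal carbon C9 away from the withdrawing trifluoromethyl group, but this probably mistakes the alkyne's polarity, as that group tends to make C9 the more electrophilic alkyne carbon. From the same doubtful premise, the forecaster expected that the nucleophilic oxygen would settle on C5. The forecaster expected that the substituted carbon at oxygen path would have the lower barrier, and that the gap between the two barriers would be clear.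

Here the level is ωB97M-V/def2-TZVP//B3LYP-D3(BJ)/def2-SVP in the gas phase, energies are told in electronic energy and a barrier is measured from the separated molecules, save where something else is named. The blind forecast that the substituted carbon at oxygen path would have the lower barrier does not hold: the barrier in electronic energy above the separated molecules at ωB97M-V/def2-TZVP//B3LYP-D3(BJ)/def2-SVP in the gas phase on the substituted carbon at carbon path, 10.5 kcal/mol, is lower than that on the substituted carbon at oxygen path, 13.1 kcal/mol. On the size of the separation, the blind forecast of 2.5 kcal/mol for the gap by which the substituted carbon at oxygen path would lie below the other, both barriers taken in electronic energy above the separated molecules at ωB97M-V/def2-TZVP//B3LYP-D3(BJ)/def2-SVP in the gas phase, came out 5.1 kcal/mol too large.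

Now the geometry at the top of each path, where the reacting atoms form a ring of five atoms in both cases. One saddle point has 2.28 Å for C8-C5 and 2.21 Å for O7-C9 at the transition state of the substituted carbon at carbon path. The other has 2.21 Å for C8-C9 and 2.29 Å for O7-C5 at the transition state of the substituted carbon at oxygen path.

Back to the fork itself. The substituted carbon at carbon path is favoured over the substituted carbon at oxygen path, of the paths computed. The barrier in electronic energy above the separated molecules at ωB97M-V/def2-TZVP//B3LYP-D3(BJ)/def2-SVP in the gas phase of the substituted carbon at oxygen path lies 2.6 kcal/mol above that of the substituted carbon at carbon path.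

What sets the two saddle points apart? By bond order is meant the Wiberg bond order in the IAO basis, at B3LYP-D3(BJ)/def2-SVP. How far have the forming bonds come in each? The mean share of their change in bond order that the two forming bonds have made at the transition state of the substituted carbon at carbon path, 20%, and that at the transition state of the substituted carbon at oxygen path, 20%, are about the same. And how evenly does each pair advance? The synchronicity at the transition state of the substituted carbon at oxygen path, 0.88, is smaller than that at the transition state of the substituted carbon at carbon path, 0.99. Looking at the pair on the substituted carbon at carbon path alone, at the transition state of the substituted carbon at carbon path, O7-C9 and C8-C5 are about equally far along. As for the position along the path, the transition state is early in both paths.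

What about the two rings at the end of each path? The reaction energy in electronic energy between the separate, relaxed molecules of the two sides at ωB97M-V/def2-TZVP//B3LYP-D3(BJ)/def2-SVP in the gas phase on the substituted carbon at carbon path, -87.2 kcal/mol, is lower than that on the substituted carbon at oxygen path, -85.8 kcal/mol.

For reference, the barrier in electronic energy above the separated molecules at B3LYP-D3(BJ)/def2-SVP in the gas phase on the substituted carbon at carbon path, 6.7 kcal/mol, is lower than that on the substituted carbon at oxygen path, 9.4 kcal/mol.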